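The ring of five atoms in which the bonds change has to be found in the reaction itself: `[CH:9]#[N+:3][NH-:5].C[C:2]#[C:4]c1cccnc1>>C[c:2]1[cH:9][n:3][nH:5][c:4]1-c1cccnc1`. C9, N3 and N5 are the chain of `[CH:9]#[N+:3][NH-:5]`, with a formal plus charge on N3 and a formal minus charge on N5. C2 and C4 are the two carbons of the triple bond in `C[C:2]#[C:4]c1cccnc1`; C2 carries the methyl group and C4 the pyridine ring. In `C[c:2]1[cH:9][n:3][nH:5][c:4]1-c1cccnc1`, C9 is joined to C2 and N5 is joined to C4. The two new bonds are therefore C9-C2 and N5-C4. The methyl group ends beside C9, and the pyridine ring ends beside N5, which keeps its hydrogen.

As drawn, from left to right, this step is a 1,3-dipolar cycloaddition of a nitrile imine to an alkyne.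

A careful reader accepts no single figure for the barrier of this step before asking what stands behind it. How high is the saddle point? Does that figure hold still when other methods are applied to the same structures? What happens to it when a continuum surrounds the molecules? And where does the path end?

To fix the terms, the level is ωB97M-V/def2-TZVP//B3LYP-D3(BJ)/def2-SVP in the gas phase, the energies are given in electronic energy and a barrier is counted from the separated molecules, unless something else is named. With those terms in place, the calculation finds a 10.9 kcal/mol barrier above the separated molecules, in electronic energy at ωB97M-V/def2-TZVP//B3LYP-D3(BJ)/def2-SVP in the gas phase.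

That figure now needs its neighbours, all taken on the same structures. On the geometries optimised at B3LYP-D3(BJ)/def2-SVP, the saddle point's and those of the minima on both sides, the barrier in electronic energy above the separated molecules in the gas phase comes to 7.6 kcal/mol at B3LYP-D3(BJ)/def2-SVP, 11.2 kcal/mol at ωB97X-D/6-311+G(d,p), 10.5 kcal/mol at ωB97X-D/def2-SVP, 13.0 kcal/mol at ωB97X-D/def2-TZVP and 10.9 kcal/mol at ωB97M-V/def2-TZVP.

Each of these can be read against the method that produced the geometries, one comparison at a time. The first comparison runs like this: set against B3LYP-D3(BJ)/def2-SVP, ωB97X-D/def2-SVP//B3LYP-D3(BJ)/def2-SVP raises the barrier, counted from the separated molecules, by 2.9 kcal/mol; both barriers are in electronic energy in the gas phase. Next in line, set against B3LYP-D3(BJ)/def2-SVP, ωB97X-D/6-311+G(d,p)//B3LYP-D3(BJ)/def2-SVP raises the barrier, counted from the separated molecules, by 3.6 kcal/mol; both barriers are in electronic energy in the gas phase. The third comparison keeps the same reference: set against B3LYP-D3(BJ)/def2-SVP, ωB97X-D/def2-TZVP//B3LYP-D3(BJ)/def2-SVP raises the barrier, counted from the separated molecules, by 5.4 kcal/mol; both barriers are in electronic energy in the gas phase.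

Every figure so far belongs to isolated molecules, and the question of the surroundings is still open. Two continuum models, each applied to two solvents, address it. For the first solvent, at B3LYP-D3(BJ)/def2-SVP, in electronic energy, a conductor-like polarizable continuum model of acetonitrile in place of the gas phase raises the barrier, counted from the separated molecules, by 2.4 kcal/mol. With the second model, at B3LYP-D3(BJ)/def2-SVP, in electronic energy, the SMD (solvation model based on density) continuum model of acetonitrile in place of the gas phase raises the barrier, counted from the separated molecules, by 1.8 kcal/mol. Now the second solvent: at B3LYP-D3(BJ)/def2-SVP, in electronic energy, a conductor-like polarizable continuum model of toluene in place of the gas phase raises the barrier, counted from the separated molecules, by 1.4 kcal/mol. With its other model, at B3LYP-D3(BJ)/def2-SVP, in electronic energy, the SMD (solvation model based on density) continuum model of toluene in place of the gas phase moves the barrier, counted from the separated molecules, by 0.9 kcal/mol: the two values count as about the same.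

One question remains: where does the step lead?

The step has a -99.3 kcal/mol reaction energy between the minima at the two ends of the path, in electronic energy at B3LYP-D3(BJ)/def2-SVP in the gas phase.

The same path shows a -103.3 kcal/mol reaction energy between the minima at the two ends of the path, in electronic energy at ωB97M-V/def2-TZVP//B3LYP-D3(BJ)/def2-SVP in the gas phase.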